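`CC(=O)N(C)[C:2]1=[CH:1][C:6](=[O:3])[C:8](=[O:7])[O:9]1>>CC(=O)N(C)[C:2]([CH:1]=[C:6]=[O:3])=[O:9].[C-:8]#[O+:7]`

`C[Si](C)(C)[C:2]1=[CH:1][C:6](=[O:3])[C:8](=[O:7])[O:9]1>>C[Si](C)(C)[C:2]([CH:1]=[C:6]=[O:3])=[O:9].[C-:8]#[O+:7]`

One class holds both reactions shown: taken from left to right as drawn, either one is a loss of carbon monoxide from a furan-2,3-dione to an alpha-oxoketene.

Same in both the acetyl(methyl)amino member and the trimethylsilyl member: the left-hand side is one molecule built on a five-membered ring, and the right-hand side is two molecules, an alpha-oxoketene and carbon monoxide. Ring atoms, going round: C2, C1, C6, C8, O9, with O3 on C6 and O7 on C8. Two bonds are gone on the right-hand side, O9-C8 and C8-C6, so the ring is open and C8 with O7 makes up the carbon monoxide. C8-O7 rises to a triple bond. In the open chain, O9-C2 rises to a double bond, C1-C2 drops to a single bond, and C6-C1 rises to a double bond. Changed group: the one on C2. It is acetyl(methyl)amino, bound through nitrogen, in the acetyl(methyl)amino member, and trimethylsilyl, bound through silicon, in the trimethylsilyl member. So on the left-hand side the group sits directly on an atom whose bonds change, next to O9 and C1, with C8 one atom further off, beyond O9. On the right-hand side it stays on C2, now the carbonyl carbon of the alpha-oxoketene, next to O9 and C1, with C6 one atom further off, beyond C1.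

The structures of reactants and products were optimised once, in the gas phase, and both media use them; a reaction energy is, for both members, the difference between the separate, relaxed molecules of the two sides, left-hand side subtracted from right-hand side; neither the kind of energy nor the level changes: each number is an electronic reaction energy at B3LYP-D3(BJ)/def2-SVP; a difference of 1.0 kcal/mol or less is too close to call; above that, the lower reaction energy is the more negative or less positive one.

Taken in the gas phase, the reaction energy is 15.4 kcal/mol in the acetyl(methyl)amino member's case and 24.3 kcal/mol in the trimethylsilyl member's; the acetyl(methyl)amino member's reaction energy is the lower of the two, by 8.9 kcal/mol.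

The acetyl(methyl)amino member has a reaction energy of 16.9 kcal/mol in a conductor-like polarizable continuum model of toluene, the trimethylsilyl member one of 25.2 kcal/mol: a difference of 8.3 kcal/mol, and the acetyl(methyl)amino member lies lower.

Subtracting the acetyl(methyl)amino member's reaction energy from the trimethylsilyl member's gives the energy of a formal exchange: the trimethylsilyl member's reaction forwards, the acetyl(methyl)amino member's backwards.

From the gas phase to the conductor-like model of toluene, +1.5 kcal/mol is the shift of the acetyl(methyl)amino member's reaction energy and +0.9 kcal/mol that of the trimethylsilyl member's: the difference goes from +8.9 kcal/mol to +8.3 kcal/mol, a change of 0.6 kcal/mol.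

In this class, where 341 pairs of 235 reactions are counted, a pair's difference changes by a median of 0.2 kcal/mol, against 0.9 kcal/mol for a reaction energy alone, both as sizes; in eight pairs out of ten the change is 0.5 kcal/mol or less; a lower member can be named in the gas phase in 196 pairs: in the conductor-like model of toluene the same member is lower in 190, the other in none, and the call is too close in 6; this pair is part of that count.

In the case of one more pair from this class, carry the difference in the gas phase over unchanged; eight times out of ten the difference in the conductor-like model of toluene lies within 0.5 kcal/mol of that; in 190 of the 196 ranked pairs the lower member stays the same; single reaction energies are shifted at least twice as much, 0.9 kcal/mol against 0.2 kcal/mol in the median; whether the continuum model is right in itself, these counts do not say.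

Held against that rule, this pair's difference changes by 0.6 kcal/mol, outside the rule's 0.5 kcal/mol; in the gas phase as in the conductor-like model of toluene, the lower reaction energy belongs to the acetyl(methyl)amino member.

How often such an estimate holds was counted on some computed cases of the class; for further cases it may hold less often.

B3LYP-D3(BJ)/def2-SVP puts the gas-phase reaction energies too high: on the same geometries ωB97M-V/def2-TZVP gives +8.3 kcal/mol for the acetyl(methyl)amino member and +18.0 kcal/mol for the trimethylsilyl member.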